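Take nothing on trust; begin with what the drawn structures show at the reactant end, where every bond is still as written. One partner is the silyl azide `C[Si](C)(C)[N:5]=[N+:8]=[N-:9]`. Its chain of three nitrogens starts at N5, which carries the trimethylsilyl group, passes through N8 with a formal positive charge and stops at N9 with a formal negative charge. The other partner is the alkene `C/[CH:6]=[CH:3]/C#N`. Here C6 bears the methyl group and C3 bears the cyano group, and the two substituents stand trans across the double bond.

The product is `C[Si](C)(C)[N:5]1[N:8]=[N:9][C@H:3](C#N)[C@H:6]1C`, a ring of five atoms as drawn. Two new bonds close it: N5-C6 forms and N9-C3 forms. In the drawing C6-C3 drops to a single bond, and N5-N8 drops to a single bond as well. The whole change is written `C[Si](C)(C)[N:5]=[N+:8]=[N-:9].C/[CH:6]=[CH:3]/C#N>>C[Si](C)(C)[N:5]1[N:8]=[N:9][C@H:3](C#N)[C@H:6]1C`.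

What has to be known? How the atoms stand at chosen places along the path, and what the energy is there. Where the transition state lies. Whether the bonds change in one go or in separate episodes. How high the barrier is. None of this can be read off a drawing, so each question waits for its number.

Two conventions are needed to read those numbers. For the energies: unless something else is named, an energy here is an electronic energy at B3LYP-D3(BJ)/def2-SVP in the gas phase, and a barrier is counted from the complex of the two partners. For the bonds: by bond order is meant the Wiberg bond order in the IAO basis, by charge the IAO charge.

Now onto the path, watching the two gaps between nitrogen and carbon. In the calculation, at 23% of the stretch of the path in which the bonds change the electronic energy at B3LYP-D3(BJ)/def2-SVP in the gas phase is 15.5 kcal/mol above the complex of the two partners, with N5-C6 at 2.23 Å (bond order 0.17), N9-C3 at 2.44 Å (0.12).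

Where on this stretch does the saddle point lie? The computed path shows that the transition state lies at 47% of the stretch of the path in which the bonds change. As a verdict on its character, judged by how far the bond changes have come, the transition state is central.

A sceptic then asks for each new bond separately where its change reaches the midpoint. For the bond at the silylated nitrogen, N5-C6 is half changed at 51% of the stretch of the path in which the bonds change. For the bond at the carbon with the cyano group, N9-C3 is half changed at 58% of that stretch.

Is there any pause or second episode between these events? As to the shape of the whole change, along the path the bonds change in one stage.

Past the saddle point, the same two distances and the energy are what to look at again. On the product side, at 76% of the stretch of the path in which the bonds change the electronic energy at B3LYP-D3(BJ)/def2-SVP in the gas phase is 9.1 kcal/mol above the complex of the two partners, with N5-C6 at 1.67 Å (bond order 0.81), N9-C3 at 1.92 Å (0.68).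

There remains the height of the top itself. The optimised saddle point stands for a barrier in electronic energy above the complex of the two partners at B3LYP-D3(BJ)/def2-SVP in the gas phase that comes to 20.9 kcal/mol. How does that figure look when the energy is evaluated a second way on the same geometries? The second evaluation yields a barrier in electronic energy above the complex of the two partners at ωB97M-V/def2-TZVP//B3LYP-D3(BJ)/def2-SVP in the gas phase that comes to 24.6 kcal/mol.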